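What sits on the reacting atoms? The step as drawn is `[cH:6]1[cH:2][n:11][n:9][cH:5][n:10]1.CC(=O)O[CH:7]=[CH2:3]>>CC(=O)O[C@@H:7]1[C@@H:5]2[N:9]=[N:11][C@@H:2]([CH:6]=[N:10]2)[CH2:3]1`. In the ring of `[cH:6]1[cH:2][n:11][n:9][cH:5][n:10]1` the carbon C5 stands between two ring nitrogens, N9 and N10. The carbon C2 has N11 on one side and C6 on the other. Each of these ring carbons carries one hydrogen. In `[CH2:3]=[CH:7]OC(C)=O` the ester group reaches C7 through its oxygen, and C7 keeps one hydrogen. At the other end of the double bond stands C3, a methylene end with two hydrogens.

Which bonds have to change? The step drawn here, read from left to right, is a Diels-Alder reaction of an azine with an alkene. C2-C3 forms and C5-C7 forms, so two new carbon-carbon bonds join the two molecules. C3-C7 drops to a single bond. The product `CC(=O)O[C@H:7]1[CH2:3][C@@H:2]2[CH:6]=[N:10][C@H:5]1[N:9]=[N:11]2` draws N11-N9 and C6-N10 as double bonds, and the ester group stays on C7.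

What should these two molecules do, judged from the structures alone? The forecaster reasoned that the ring would act as the electron-poor part and the vinyl ester as the electron-rich part. It thought the step would run in a single stage over one transition state, since the oxygen on C7 would be only a moderate donor and the ring would be too weakly activated to favour a stepwise path. The forecaster expected C2-C3 to change before C5-C7. It reasoned that the oxygen would push electron density onto C3 and make that methylene the nucleophilic end, and that C7 would keep its positive charge on the oxygen and close later. The forecaster judged the height of the barrier from a ring with no withdrawing substituents and an alkene with a weak oxygen donor. It concluded that a clearly exothermic step with both new bonds partly made should have a central transition state.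

From here on the calculation speaks. Barriers are counted from the complex of the two partners; unless something else is named they are given in electronic energy, in the gas phase, at B3LYP-D3(BJ)/def2-SVP. The bond orders are of Wiberg's kind, in the IAO basis.

How far apart do the reacting carbons stand on the way up? The atoms to watch are the two pairs that will end up bonded, C2 with C3 and C5 with C7. At 49% of the stretch of the path in which the bonds change the electronic energy at B3LYP-D3(BJ)/def2-SVP in the gas phase is 25.0 kcal/mol above the complex of the two partners, with C2-C3 at 2.09 Å (bond order 0.41), C5-C7 at 2.24 Å (0.31).

How high is the pass itself? The calculation gives a 25.2 kcal/mol barrier in electronic energy above the complex of the two partners at B3LYP-D3(BJ)/def2-SVP in the gas phase. Beside it stands a 27.2 kcal/mol barrier in electronic energy above the complex of the two partners at ωB97M-V/def2-TZVP//B3LYP-D3(BJ)/def2-SVP in the gas phase. On the height, the blind forecast of 22.0 kcal/mol for the barrier in electronic energy above the complex of the two partners at B3LYP-D3(BJ)/def2-SVP in the gas phase lies 3.2 kcal/mol under the calculated value.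

Where on the path does the transition state lie? The transition state lies at 53% of the stretch of the path in which the bonds change. The blind forecast that the transition state would be central holds: judged by how far the bond changes have come, the transition state is central.

How many stages does the path have? The forecast that the path would run in one stage holds: the path runs in one stage.

Do the two new bonds change together or one after the other? Each bond has its own mark along the path. C2-C3 reaches half of its change at 53% of the stretch of the path in which the bonds change, and C5-C7 reaches half of its change at 61% of that stretch. Concerning the sequence, the blind forecast that C2-C3 would change before C5-C7 along the path has the numbers leaning in its favour: they put C2-C3 ahead, though not by enough on every measure for a firm call.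

What do the two carbon-carbon distances look like where the bond changes close? The same two pairs of atoms deserve one more look at that place. At 100% of the stretch of the path in which the bonds change the electronic energy at B3LYP-D3(BJ)/def2-SVP in the gas phase is 0.7 kcal/mol below the complex of the two partners, with C2-C3 at 1.60 Å (bond order 0.93), C5-C7 at 1.71 Å (0.86). At 100% of that stretch the path is not yet at its end: the energy there lies 5.9 kcal/mol above the minimum at the product end of the path. The step comes out with a -6.6 kcal/mol reaction energy in electronic energy between the minima at the two ends of the path at B3LYP-D3(BJ)/def2-SVP in the gas phase. This step's reaction energy is better taken from ωB97M-V/def2-TZVP, which on the same geometries gives -12.7 kcal/mol.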